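Notes to self on the step `CC[C:2]#[N:1].C[NH:8][CH2:3][CH3:6]>>[CH2:6]=[CH2:3].CC/[C:2](=[N:1]/[H])[NH:8]C`. Reading the drawing: the nitrile `CC[C:2]#[N:1]` carries an ethyl group on C2, and N1 is the terminal nitrogen. The amine `[CH3:6][CH2:3][NH:8]C` has a methyl group, a hydrogen and the ethyl arm on N8. C3 is the methylene carbon bonded to N8, C6 is the methyl carbon next to it, and H6 is one of the hydrogens on C6. Two bonds form, N8-C2 and H6-N1. Two bonds break, C6-H6 and C3-N8. The products are ethene `[CH2:6]=[CH2:3]` and the amidine `[H]/[N:1]=[C:2](/CC)[NH:8]C`. The reacting atoms N1, C2, N8, C3, C6 and H6 make a ring of six atoms at the transition state.

What would one guess from the structures alone? The forecaster reasoned that none of the reacting atoms is activated. It reasoned that C2 is a weak electrophile, that H6 is not acidic, and that N8 is a poor leaving group for C3. The forecaster thought that the linear nitrile would have to bend strongly as well, so it expected a high barrier. The forecaster judged the lone pair on N8 to be the one good donor present, and it reasoned that attack on C2 needs no prior bond breaking. It therefore expected N8-C2 to be largely formed at the transition state. The forecaster pictured H6 as roughly shared between C6 and N1, somewhat short of even sharing. It concluded that N8-C2 would be further along than H6-N1.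

The energies are electronic energies at B3LYP-D3/TZVP in the gas phase, each side as the set optimised it, each molecule on its own: the energies and the saddle point come from the RGD1 data set, which assigned the saddle point to this reaction with a trained classifier and reports no path followed from it at a DFT level. Ours are the bond orders (Wiberg, IAO basis) and the IAO charges, at B3LYP-D3(BJ)/def2-SVP on the set's geometries.

Now the geometry of the six-atom ring. The optimised saddle point has 1.56 Å for N8-C2 and 1.29 Å for H6-N1 and 1.42 Å for C6-H6 and 1.77 Å for C3-N8 at the transition state. For the new nitrogen-carbon bond, the forecast of 1.55 Å for N8-C2 came out 0.01 Å too short, which counts as a hit. The forecast of 1.40 Å for H6-N1 came out 0.11 Å too long, which counts as a hit.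

How far has each bond come? By bond order, N8-C2 stands at 70% of its change in bond order, and H6-N1 stands at 51% of its change in bond order. On the breaking side, C6-H6 stands at 56% of its change in bond order, and C3-N8 stands at 36% of its change in bond order. For the two bonds at N8: at the transition state, C3-N8 is less advanced than N8-C2. As to the two forming bonds set against each other, the blind forecast that N8-C2 would be further along than H6-N1 at the transition state has the numbers leaning in its favour: they put N8-C2 ahead, though not by enough on every measure for a firm call. Over the whole ring, on average the four forming and breaking bonds stand at 53% of their change in bond order at the transition state, and the saddle point is central.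

Energies come next. The calculation finds a barrier above the separate reactants that comes to 68.2 kcal/mol. On that height, the blind forecast of 60.0 kcal/mol for the barrier came out 8.2 kcal/mol too low. Comparing the two sides yields a 6.6 kcal/mol reaction energy. For the way back there is a 61.5 kcal/mol reverse barrier above the separate products.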